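Both reactants, `O=[C:7]1[CH:8]=[C:9](C(F)(F)F)[C@@H:4]1C(F)F` and `O=[C:7]1[CH:8]=[C:9](C(F)(F)F)[C@H:4]1c1ccncc1`, are four-membered ring ketones. Around the ring, C7 carries the carbonyl oxygen, C8 carries a hydrogen, C9 carries a trifluoromethyl group, and C4 carries the group that varies: difluoromethyl in one member, 4-pyridyl in the other. The step breaks C7-C4 and opens the ring. C7-C8 rises to a double bond, C9-C4 rises to a double bond, and C8-C9 drops to a single bond. The open chains are `O=[C:7]=[CH:8]/[C:9](=[CH:4]\C(F)F)C(F)(F)F` and `O=[C:7]=[CH:8]/[C:9](=[CH:4]\c1ccncc1)C(F)(F)F`. The varied group stands directly on C4, an atom that loses a bond.

What should the group on C4 do to the barrier? The forecaster reasoned that the flat 4-pyridyl ring would overlap with the developing orbital on C4 as C7-C4 stretched. It thought the ring would also extend conjugation along the forming chain. The forecaster pictured the ring as electron-poor and argued that it should tolerate an inward turn toward the chain. The forecaster argued that a difluoromethyl group would offer no conjugation and would sit badly when forced inward. The forecaster concluded that the 4-pyridyl member should have the lower barrier, and it guessed a figure for the gap.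

Unless something else is named, an energy here is an electronic energy at ωB97M-V/def2-TZVP on geometries from B3LYP-D3(BJ)/def2-SVP in the gas phase, and a barrier is counted from the minimum at the reactant end of the path. The order of the two barriers: the blind forecast that the 4-pyridyl member would have the lower barrier holds: the barrier in electronic energy above the minimum at the reactant end of the path at ωB97M-V/def2-TZVP//B3LYP-D3(BJ)/def2-SVP in the gas phase for the 4-pyridyl member, 27.7 kcal/mol, is lower than that for the difluoromethyl member, 29.4 kcal/mol. The blind forecast of 5.0 kcal/mol for the gap by which the 4-pyridyl member would lie below the other, both barriers taken in electronic energy above the minimum at the reactant end of the path at ωB97M-V/def2-TZVP//B3LYP-D3(BJ)/def2-SVP in the gas phase, came out 3.3 kcal/mol too large. From one member to the other, the barrier in electronic energy above the minimum at the reactant end of the path at ωB97M-V/def2-TZVP//B3LYP-D3(BJ)/def2-SVP in the gas phase of the 4-pyridyl member lies 1.7 kcal/mol below that of the difluoromethyl member.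

By bond order is meant the Wiberg bond order in the IAO basis, at B3LYP-D3(BJ)/def2-SVP. The bond to look at is C7-C4, the one that joins the varied carbon to the carbonyl carbon. How far has it come at each transition state? For this breaking bond, the share of its change in bond order that C7-C4 has made at the transition state of the difluoromethyl member, 62%, and that at the transition state of the 4-pyridyl member, 59%, are about the same.

And where does each transition state stand along the step? The transition state of the difluoromethyl member is late, and the transition state of the 4-pyridyl member is central.

Where does the step end? In the calculation, the reaction energy in electronic energy between the minima at the two ends of the path at ωB97M-V/def2-TZVP//B3LYP-D3(BJ)/def2-SVP in the gas phase for the 4-pyridyl member, -5.2 kcal/mol, is lower than that for the difluoromethyl member, -3.0 kcal/mol.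

What do the two barriers come to with the functional used for the geometries? The difluoromethyl member has a 26.8 kcal/mol barrier in electronic energy above the minimum at the reactant end of the path at B3LYP-D3(BJ)/def2-SVP in the gas phase for the difluoromethyl member. The 4-pyridyl member has a 24.2 kcal/mol barrier in electronic energy above the minimum at the reactant end of the path at B3LYP-D3(BJ)/def2-SVP in the gas phase for the 4-pyridyl member.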